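Student: In this rearrangement, `Clc1ccccc1/[CH:1]=[CH:4]\[CH2:3][O:9][CH:6]=[CH2:7]>>Clc1ccccc1[C@H:1]([CH2:7][CH:6]=[O:9])[CH:4]=[CH2:3]`, where along the path does the carbon-oxygen bond give way, and how high is the climb?

Tutor: Start with what the drawing shows. The reactant `Clc1ccccc1/[CH:1]=[CH:4]\[CH2:3][O:9][CH:6]=[CH2:7]` is an allyl vinyl ether. O9 sits between two carbon fragments: on one side the methylene carbon C3, on the other the vinyl carbon C6, which is doubly bonded to the terminal methylene C7. C3 is attached to C4, and C4 is doubly bonded to C1 with the cis arrangement as drawn. C1 carries a phenyl ring that bears a chlorine in the ortho position. In the product `Clc1ccccc1[C@H:1]([CH2:7][CH:6]=[O:9])[CH:4]=[CH2:3]` that same C1 is a saturated stereocentre.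

Now the bonds. C7-C1 forms. O9-C3 breaks. C6-O9 rises to a double bond, which gives the aldehyde, and C3-C4 rises to a double bond, which gives the terminal vinyl group. C7-C6 drops to a single bond, and so does C4-C1. At the transition state the reacting atoms form a ring of six atoms, in the chair shape.

Before any number, here is what a forecaster who saw only the structures made of it. The forecaster reasoned that C1 would give up its conjugation with the aryl ring on becoming saturated, and that this should cost energy. It expected the cis double bond and the ortho chlorine to make the chair less comfortable near the new bond. The forecaster thought that the emerging carbonyl group and the aryl group's support of partial radical or cationic character at C1 would pull the barrier back somewhat. The forecaster concluded that the barrier should lie a little above that of the unsubstituted parent. On timing, the forecaster argued that the weaker carbon-oxygen bond would lengthen before the carbon-carbon bond closes, helped by the aryl group on C1. It expected a transition state roughly midway, and it pictured a single passage over one saddle.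

Now walk the path. Two conventions are needed: the charges are IAO charges and the bond orders are of Wiberg's kind, in the IAO basis, and energies are given in electronic energy at B3LYP-D3(BJ)/def2-SVP in the gas phase, unless something else is named, and a barrier is counted from the minimum at the reactant end of the path.

Look at the two sigma bonds near the reactant end, at the gap between C7 and C1 and at the ether link. 4% into the stretch of the path in which the bonds change, the electronic energy at B3LYP-D3(BJ)/def2-SVP in the gas phase stands at 13.5 kcal/mol above the minimum at the reactant end of the path; C7-C1 is 2.72 Å long (bond order 0.04), O9-C3 is 1.51 Å long (0.86).

Next, ask where the top lies and what the two bonds are doing there. The transition state comes at 40% of the stretch of the path in which the bonds change, and at the transition state, O9-C3 is further along than C7-C1. O9-C3 reaches half of its change at 33% of the stretch of the path in which the bonds change. C7-C1 reaches half of its change at 57% of that stretch.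

The sequence of the two bonds: the blind forecast that O9-C3 would change before C7-C1 along the path holds: along the path O9-C3 changes before C7-C1. As to the place of the saddle, the forecast that the transition state would be central holds: judged by how far the bond changes have come, the transition state is central. The forecast that the path would run in one stage holds: along the path the bonds change in one stage.

Then the height of the top. The path itself has a barrier in electronic energy above the minimum at the reactant end of the path at B3LYP-D3(BJ)/def2-SVP in the gas phase that comes to 27.2 kcal/mol. On the same geometries, the second level yields a barrier in electronic energy above the minimum at the reactant end of the path at ωB97M-V/def2-TZVP//B3LYP-D3(BJ)/def2-SVP in the gas phase that comes to 34.7 kcal/mol. For the height, the blind forecast of 32.0 kcal/mol for the barrier in electronic energy above the minimum at the reactant end of the path at B3LYP-D3(BJ)/def2-SVP in the gas phase came out 4.8 kcal/mol too high.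

Finally, look at the same two distances at the product end, where C1 has its new neighbour and O9 belongs to the aldehyde. 98% into the stretch of the path in which the bonds change, the electronic energy at B3LYP-D3(BJ)/def2-SVP in the gas phase stands at 0.3 kcal/mol above the minimum at the reactant end of the path; C7-C1 is 1.67 Å long (bond order 0.89), O9-C3 is 2.48 Å long (0.03).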